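The 3-furyl member: `c1cc(-c2ccoc2)[n:9][c:6]([N:5]=[N+:1]=[N-:7])c1>>c1cc(-c2ccoc2)[n:9]2[n:7][n:1][n:5][c:6]2c1`

The acetoxy member: `CC(=O)Oc1ccc[c:6]([N:5]=[N+:1]=[N-:7])[n:9]1>>CC(=O)Oc1ccc[c:6]2[n:5][n:1][n:7][n:9]12`

Taken from left to right as drawn, each of the two reactions is an azide-tetrazole ring closure.

In the 3-furyl member and in the acetoxy member alike, the left-hand side is a pyridine ring that carries an azide group on C6, the ring carbon bonded to the ring nitrogen N9. The azide chain runs from C6 through N5 and N1 to the terminal N7, with a formal positive charge on N1 and a formal negative charge on N7. The right-hand side of each member is a neutral bicyclic molecule: a tetrazole ring of five atoms, N9, N7, N1, N5 and C6, fused to the six-membered ring, with C6 and N9 shared between the two rings. The right-hand side has one bond that the left-hand side lacks, N9-N7, which closes the new ring. No bond between two atoms is gone; the two formal charges are. C6-N5 gains double-bond character. The one group that is changed stands on the other ring carbon bonded to N9: a 3-furyl group in the 3-furyl member, an acetoxy group, attached through its single-bonded oxygen, in the acetoxy member. On each side the group stands next to N9, an atom whose bonds change.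

Lower means further towards the negative; at 1.0 kcal/mol or less apart, two reaction energies are too close to call; reactants and products keep the structures optimised at B3LYP-D3(BJ)/def2-SVP, at whichever level their energy is computed; only the level changes; the reaction energies stay electronic and in the gas phase; either member's reaction energy is a difference between the reactant and the product, each at its lowest located minimum: right-hand side less left-hand side.

The 3-furyl member's reaction energy at B3LYP-D3(BJ)/def2-SVP amounts to 0.0 kcal/mol, the acetoxy member's to 5.9 kcal/mol: a difference of 5.9 kcal/mol, and the 3-furyl member lies lower.

At B3LYP-D3(BJ)/def2-TZVP the 3-furyl member shows a reaction energy of 0.3 kcal/mol, the acetoxy member one of 5.6 kcal/mol; the difference comes to 5.3 kcal/mol, and the lower value belongs to the 3-furyl member.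

The acetoxy member's reaction energy less the 3-furyl member's equals the energy of an exchange on paper, in which the acetoxy member's reaction runs forwards and the 3-furyl member's backwards.

Putting B3LYP-D3(BJ)/def2-TZVP in place of B3LYP-D3(BJ)/def2-SVP shifts the 3-furyl member's reaction energy by +0.3 kcal/mol and the acetoxy member's by -0.3 kcal/mol; that takes the difference from +5.9 kcal/mol to +5.3 kcal/mol: a change of 0.6 kcal/mol.

For this class the count runs over 447 pairs, which draw on 391 reactions: a reaction energy shifts by 0.1 kcal/mol in the median, a difference by 0.1 kcal/mol (sizes only); eight in ten differences change by 0.3 kcal/mol at most; a lower member can be named at B3LYP-D3(BJ)/def2-SVP in 162 pairs: at B3LYP-D3(BJ)/def2-TZVP the same member is lower in 153, the other in none, and the call is too close in 9; this pair is one of the pairs counted for the class.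

On a further pair from this class, the difference at B3LYP-D3(BJ)/def2-TZVP can be put equal to the one at B3LYP-D3(BJ)/def2-SVP, a rule that is off by 0.3 kcal/mol or less eight times out of ten; of the 162 ranked pairs the ranking survives in 153; for a single reaction energy the median shift, 0.1 kcal/mol, is not above the 0.1 kcal/mol by which a difference changes; what is measured is the change of level, not the error of either level.

For this pair the rule is off by 0.6 kcal/mol, a miss outside the 0.3 kcal/mol that covers eight pairs in ten; the 3-furyl member stays the lower member, at B3LYP-D3(BJ)/def2-SVP and at B3LYP-D3(BJ)/def2-TZVP.

How often such an estimate holds was counted on some computed cases of the class; for further cases it may hold less often.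

With the geometries unchanged, a better level, ωB97M-V/def2-TZVP, gives reaction energies of -4.7 kcal/mol for the 3-furyl member and -0.5 kcal/mol for the acetoxy member. In electronic energy the step for the 3-furyl member is therefore downhill, not uphill.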